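Which bonds change in the reaction `C/[N+:3]([CH2-:7])=[CH:2]\[C:6](C)=O.N#CC[CH:9]=[CH2:8]>>C[N:3]1[CH2:7][CH2:8][C@H:9](CC#N)[C@@H:2]1[C:6](C)=O`, and how high is the barrier of the step?

The structures answer the first part. In the first partner, N3 carries a methyl group and the formal positive charge, and it stands between two carbons. C7 is a bare methylene end with the formal negative charge. C2 bears one hydrogen, is joined to N3 by a double bond as drawn, and carries the acetyl group, whose carbonyl carbon is C6. The three atoms C7, N3 and C2 thus form a chain with one unsubstituted end and one substituted end.

The second partner, `[CH2:8]=[CH:9]CC#N`, has a terminal double bond. C8 is its methylene end, and C9 carries the cyanomethyl group, so the cyano group stands one carbon away from C9.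

The product `C[C:6](=O)[C@H:2]1[C@@H:9](CC#N)[CH2:8][CH2:7][N:3]1C` shows how the two chains meet: the unsubstituted ends join and the substituted carbons join. C7-C8 is a new bond, C2-C9 is a new bond in the same step, and C9-C8 and C2-N3 each drop to a single bond. A ring of five atoms closes, made up of N3, C7, C8, C9 and C2. The acetyl group on C2 and the cyanomethyl group on C9 end up on neighbouring ring atoms, and N3 keeps its methyl group and carries no formal charge as drawn. The saddle point of this step has the endo shape, with the acetyl carbonyl group s-cis to the reacting C2-N3 double bond.

Each number in a solvent rests on single points at the gas-phase geometries, in electronic energy at B3LYP-D3(BJ)/def2-SVP, and is set against the gas phase; the barrier is counted from the complex of the two partners; up to 0.5 kcal/mol counts as about the same. The calculation gives this step a barrier of 8.5 kcal/mol in the gas phase. With the conductor-like model, acetonitrile raises the barrier by 0.1 kcal/mol; toluene raises it by 0.1 kcal/mol: both count as about the same as in the gas phase. As drawn, C6 keeps its oxygen and its methyl group throughout the step. With SMD, acetonitrile raises the barrier by 0.1 kcal/mol; toluene raises it by 0.2 kcal/mol: both count as about the same as in the gas phase. The conductor-like model and SMD lie within 0.5 kcal/mol of each other in the barrier, for each solvent. The cyano group stands outside the new ring as drawn. The charges are IAO charges. The labelled atoms are N3, C2 and C7 of the three-atom chain, the acetyl carbon C6, and the carbons C8 and C9 of the terminal double bond; at these atoms C2-C9 and C7-C8 are new bonds, and C9-C8 and C2-N3 each drop to a single bond. At the transition state the labelled atoms bear 0.13 e less charge, signs aside, than at the reactant end of the path. Of every 100 steps computed alike whose labelled atoms bear over 0.10 e less charge, signs aside, at the transition state, acetonitrile in the conductor-like model lowers the barrier in 31, leaves it about the same in 36 and raises it in 33: this step is one of the 36 with about the same barrier; in SMD acetonitrile leaves this step's barrier about the same.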